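`C[C:8](=O)[C@:5]1(C)[CH:3]=[CH:6][C:7](C)=[CH:4]1>>C[C:8](=O)[CH:4]1[C:5](C)=[CH:3][CH:6]=[C:7]1C`

`C[C:8](=O)[C@@:5]1(C)[CH:3]=[CH:6][C:7](c2ccc(Cl)cc2)=[CH:4]1>>C[C:8](=O)[C@H:4]1[C:5](C)=[CH:3][CH:6]=[C:7]1c1ccc(Cl)cc1`

The pair shown is made of two reactions of a single class: from left to right as drawn, a [1,5]-sigmatropic shift of an acyl group around a cyclopentadiene ring each time.

One group is changed between the two structures: C7 carries a methyl group in the methyl member and a 4-chlorophenyl group in the 4-chlorophenyl member. On the left-hand side of each reaction stands a five-membered carbon ring, C3, C6, C7, C4 and C5 in that order, with C6-C3 and C4-C7 drawn as double bonds. C5 carries an acetyl group, whose carbonyl carbon is C8, and a methyl group of its own. On the right-hand side stands an isomer with the acetyl group on C4, which also carries a hydrogen. In both members, C8-C4 forms and C8-C5 breaks. In the ring, C5-C3 rises to a double bond and C7-C6 rises to a double bond, while C4-C7 drops to a single bond and C6-C3 drops to a single bond. The changed group stands on C7 on both sides, and C7 is itself an atom whose ring bonds change, C4-C7 and C7-C6. On the left-hand side, C7 is double-bonded to C4, the carbon that takes up C8, and C5, the carbon that holds C8, lies two bonds from C7. On the right-hand side, C7 is single-bonded to C4, so the changed group stands next to the carbon that bears the acetyl group.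

Only the level changes; the reaction energies stay electronic and in the gas phase; two reaction energies within 1.0 kcal/mol of each other are too close to call; otherwise the more negative one is named as the lower; structures are not part of the comparison: reactants and products are those optimised at B3LYP-D3(BJ)/def2-SVP for both levels; for both members the reaction energy is taken between the reactant and the product, each at its lowest located minimum, right-hand side less left-hand side.

At B3LYP-D3(BJ)/def2-SVP, -3.0 kcal/mol is computed as the reaction energy of the methyl member, -6.0 kcal/mol as that of the 4-chlorophenyl member: a difference of 3.0 kcal/mol, and the 4-chlorophenyl member lies lower.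

Taken at B3LYP-D3(BJ)/def2-TZVP, the reaction energy is -3.0 kcal/mol in the methyl member's case and -5.8 kcal/mol in the 4-chlorophenyl member's: a difference of 2.8 kcal/mol, and the 4-chlorophenyl member lies lower.

The 4-chlorophenyl member's reaction energy less the methyl member's equals the energy of an exchange on paper, in which the 4-chlorophenyl member's reaction runs forwards and the methyl member's backwards.

On going from B3LYP-D3(BJ)/def2-SVP to B3LYP-D3(BJ)/def2-TZVP the reaction energy of the methyl member shifts by 0.0 kcal/mol, the one of the 4-chlorophenyl member by +0.2 kcal/mol; the difference was -3.0 kcal/mol and becomes -2.8 kcal/mol: a change of 0.2 kcal/mol.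

Within the class (155 counted pairs from 129 reactions), signs aside, the median is 0.5 kcal/mol for a reaction energy's shift and 0.2 kcal/mol for a difference's change, and 0.5 kcal/mol bounds the change in eight pairs out of ten; of 78 pairs with a lower member at B3LYP-D3(BJ)/def2-SVP, that member is still the lower at B3LYP-D3(BJ)/def2-TZVP in 73, the other one in none, and the call is too close in 5; this pair was itself counted.

Looking ahead to the next pair of this class, carry the difference at B3LYP-D3(BJ)/def2-SVP over unchanged; eight times out of ten the difference at B3LYP-D3(BJ)/def2-TZVP lies within 0.5 kcal/mol of that; the lower member stays the lower in 73 of 78 pairs that can be ranked; one reaction energy alone shifts by 0.5 kcal/mol in the median, at least double the 0.2 kcal/mol of a difference; agreement between the two settings is counted; the accuracy of either level is a separate matter.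

Held against that rule, this pair's difference changes by 0.2 kcal/mol, within the rule's 0.5 kcal/mol; the ranking is the same both times: the 4-chlorophenyl member lies lower at B3LYP-D3(BJ)/def2-SVP and at B3LYP-D3(BJ)/def2-TZVP.

How often such an estimate holds was counted on some computed cases of the class; for further cases it may hold less often.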